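`N#C[C:2]1(C#N)[CH2:3][N:6]1c1ccc(C2CC2)cc1`

C2-C3 and N6-C3 are the two bonds at stake, and the reaction as drawn holds both: `N#C[C:2]1(C#N)[CH2:3][N:6]1c1ccc(C2CC2)cc1>>N#C[C-:2](C#N)[N+:6](c1ccc(C2CC2)cc1)=[CH2:3]`. C2-C3 breaks, and N6-C3 rises to a double bond. No two atoms that start unbonded end up bonded, so nothing has to be made from scratch.

What does the left side hold? Its core is a three-membered ring of two carbons and one nitrogen. C2 is the ring carbon with two cyano groups and no hydrogen. C3 is the ring's methylene carbon. N6 is the ring nitrogen, and it carries a phenyl ring with a cyclopropyl group para to N6. The cyclopropyl group and the two cyano groups hold no bond that changes: they stand the same on both sides.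

Which ring bond goes? The carbon-carbon one, C2-C3. N6-C3 is also a ring bond; it is single on the left and double on the right. N6 stays joined to C2 by a single bond. With C2-C3 broken, the ring is open. The three atoms then make a chain with N6 in the middle and a methylene end at C3.

Where do the formal charges stand? The left side has none. The right side has a plus on N6 and a minus on C2, the carbon that still carries both cyano groups. Each side is one neutral molecule with the same atoms, so the step is an isomerisation: one ring opens, and nothing joins or leaves.

How high is the saddle point between the ring and the open form?

Energies are electronic, at B3LYP-D3(BJ)/def2-SVP; the barrier is counted from the minimum at the reactant end of the path; each number in a solvent rests on single points at the gas-phase geometries and is set against the gas phase; 0.5 kcal/mol or less counts as about the same.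

For this ring opening the calculation finds a barrier of 24.0 kcal/mol in the gas phase.

Acetonitrile lowers the barrier by 1.9 kcal/mol in the conductor-like model and lowers it by 1.7 kcal/mol in SMD.

Toluene lowers the barrier by 0.9 kcal/mol in the conductor-like model and lowers it by 1.2 kcal/mol in SMD.

In the conductor-like model the barrier comes out 1.0 kcal/mol lower in acetonitrile than in toluene.

By charge is meant the IAO charge.

The labelled atoms are C2, the carbon with the two cyano groups, C3, the methylene carbon, and N6, the nitrogen with the phenyl ring; at them C2-C3 breaks and N6-C3 rises to a double bond.

At the transition state the labelled atoms bear 0.14 e less charge, signs aside, than at the reactant end of the path.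

In every 100 steps computed alike whose labelled atoms bear over 0.10 e less charge, signs aside, at the transition state, acetonitrile in the conductor-like model lowers the barrier in 31, raises it in 34 and leaves it about the same in 35: this step belongs to the 31 with the lower barrier; in SMD acetonitrile lowers this step's barrier. B3LYP-D3(BJ)/def2-SVP puts this step's gas-phase barrier too low: on the same geometries ωB97M-V/def2-TZVP gives 32.0 kcal/mol.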